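Notes for later. Start at the reactant end of the path, where no bond has started to change yet. The step as drawn: `COC(=O)O[C@@H]1C[C@@:1]2(C)[N:9]=[CH:7][C@@H:6]1[N:5]=[N:8]2>>COC(=O)O[C@@H]1C[C:1](C)=[N:9][CH:7]=[CH:6]1.[N:5]#[N:8]`. As drawn, from left to right, this step is a retro-Diels-Alder loss of dinitrogen from the bicyclic adduct of an azine and an alkene.

On the left stands one molecule with two bridgehead carbons, C1 and C6, joined by three bridges of two atoms each. One bridge is N5 and N8, linked to each other by a double bond, with N8 on C1 and N5 on C6. The second bridge is N9 and C7, also linked by a double bond, with N9 on C1 and C7 on C6. The third bridge is saturated: a methylene carbon on C1 and, on C6, a ring carbon that carries one hydrogen and a methyl carbonate group, attached through oxygen. Any two bridges make a six-membered ring with the bridgeheads, so the drawing holds three such rings.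

Now the groups at the reacting atoms. C1 carries no hydrogen: its four bonds go to a methyl group, N8, N9 and the methylene carbon. C6 carries one hydrogen, and its other three bonds go to N5, C7 and the oxygen-bearing ring carbon. So the methyl group stands directly on a reacting atom, while the methyl carbonate group stands on the neighbour of C6. C7 carries one hydrogen, and N9 carries no group at all.

Two bonds break: C1-N8 and N5-C6. Both join a bridgehead to the nitrogen bridge. With both gone, N5 and N8 keep only each other and leave as `N#N`, their double bond ending as a triple bond. The rest is `COC(=O)O[C@H]1[CH:6]=[CH:7][N:9]=[C:1](C)C1`, a single six-membered ring that runs through C1, N9, C7, C6, the oxygen-bearing carbon and the methylene carbon. In that ring C1-N9 rises to a double bond, C6-C7 rises to a double bond, and C7-N9 drops to a single bond. C1 ends up bonded to the methyl group, the methylene carbon and N9. C6 ends up bonded to its hydrogen, C7 and the oxygen-bearing carbon. The methyl carbonate group stays where it was drawn.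

How far a bond has come means the share that it has made of its change in Wiberg bond order between the path's two ends; energies are electronic, at B3LYP-D3(BJ)/def2-SVP, in the gas phase, counted from the minimum at the reactant end of the path. The step has a barrier of 6.2 kcal/mol and a reaction energy of -37.6 kcal/mol. The saddle point has C1-N8 at 1.80 Å (bond order 0.58) and N5-C6 at 1.83 Å (bond order 0.58). The 376 steps of its class, computed alike, have a median of 39% for how far the two breaking bonds have come at the saddle point, and eight of ten lie between 36% and 42%; here it is 37% on the mean: this step lies at the lower edge of that span, within a point of its end. These steps split at their median reaction energy, -35.3 kcal/mol: the more downhill half has its saddle points at a median of 38%, the other half at 39%: within a point of each other: in this class the two halves do not part; this step is of the more downhill half. Its class beside two others computed alike, in the order of their median reaction energies; each gives that median and the median of how far the bonds have come at the saddle points: this step's class, 376 steps: -35.3 kcal/mol, 39%; a propargyl Claisen-type [3,3]-sigmatropic rearrangement to an allene, 206 steps: -23.6 kcal/mol, 39%; a loss of carbon dioxide from a 1,3,4-oxathiazol-2-one to a nitrile sulfide, 237 steps: +8.3 kcal/mol, 62%. On a next step of this step's class allow for 3 points to either side of the class's median: eight of ten or more of its steps lie within that.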